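`[Au+:5]<-1(<-[CH:3]#[C:4]1CN[C:1](=[O:2])/C(C(F)(F)F)=N/O)<-[P](C1CCCCC1)(c1ccccc1-c1c(OC)cccc1OC)C1CCCCC1`

The phosphine on Au5, the oxime with its trifluoromethyl group on C1, and the methylene and nitrogen that link C4 to C1 remain in place on both sides of the step: `[Au+:5]<-1(<-[CH:3]#[C:4]1CN[C:1](=[O:2])/C(C(F)(F)F)=N/O)<-[P](C1CCCCC1)(c1ccccc1-c1c(OC)cccc1OC)C1CCCCC1>>[Au:5](/[CH:3]=[C:4]1/[O:2][C:1](/C(C(F)(F)F)=N/O)=[NH+]C1)<-[P](c1c(cccc1)-c1c(OC)cccc1OC)(C1CCCCC1)C1CCCCC1`. An arrow marks a ligand atom that lends electrons to the metal, and arrows from neighbouring carbons stand for one side-on hold. The ligands of Au5 at the start include a dimethoxybiphenylyl dicyclohexylphosphine, beside the terminal alkyne C3-C4. In the tether, C4 bears the methylene, which leads through the nitrogen to the carbonyl carbon C1. The step is the closure of a five-membered ring by an amide oxygen on a gold-bound alkyne. In the drawing C4-O2 forms while Au5-C4 breaks. The system holds a single positive charge in all, and no counterion was included. The origin of geometries and energies is a neural network potential named OrbMol v2. In the second form, a ring holds C4, O2, C1, the nitrogen and the methylene carbon, the nitrogen carries the positive charge, and Au5 sits on the vinyl carbon C3.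

The forecaster saw the structures, the type of step, the method and a remark on the start, and no number. The forecaster took O2 as the attacking atom in an exo closure at C4, opposite the gold, with the metal slipping to C3 as C4, the carbon with the alkyl group, held positive charge better. It judged that the electron-rich phosphine tempered the pull of the cationic gold on the alkyne only in part. The oxime and its trifluoromethyl group, it reasoned, drew electrons from C1, which made O2 a poorer nucleophile and the cationic ring less stable. The tether also had to bend the alkyne, and the chain stood to lose some stabilising contact with the cation, so it pictured a barrier somewhat above that of a simple amide. It weighed the new carbon-oxygen bond and the strong bond from gold to the vinyl carbon against the lost alkyne pi bond, and ring strain and the electron-poor cation limited the gain to a fair release of energy. A downhill step, in its view, implied an early saddle point, with gold already well on its way to C3.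

The forming bond comes first in the calculation. C4-O2 is 2.01 Å at the transition state and 1.48 Å after the step. For C4-O2 at the saddle point the forecast was 2.02 Å, 0.01 Å too long. The contact that gold gives up follows. Au5-C4 is 2.31 Å before the step, 2.72 Å at the saddle and 2.97 Å after the step. For Au5-C4 in the transition state the guess came to 2.65 Å, 0.07 Å too short. The hold on the terminal carbon appears in a distance and an angle. At the saddle point Au5-C3 is 2.11 Å; it is 2.25 Å before the step and 2.06 Å after the step. The angle Au5-C3-C4 is 77° before the step, 105° in the transition state and 122° after the step. OrbMol v2 was fitted to ωB97M-V/def2-TZVPD; a small network trained at that level on like steps corrected the electronic energies. Before the step C3-C4 is 1.22 Å, at the saddle point 1.25 Å, after the step 1.31 Å, and O2-C1 moves from 1.21 Å before the step to 1.23 Å in the transition state and to 1.28 Å after the step. Energies are gas-phase electronic energy, measured from the starting form. The step crosses a saddle point 7.2 kcal/mol above the start. One starting conformer underlies the barrier. The guess for the barrier, 13.0 kcal/mol, was 5.8 kcal/mol too high. The second minimum sits 2.4 kcal/mol below the first, which leaves an activation barrier of 9.6 kcal/mol for the way back. For the end minus the start the guess stood at -7.0 kcal/mol, 4.6 kcal/mol too low.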